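The bonds to be made and broken stand in the reaction `C/[N:9]=[C:6](/N)[C:7](=O)[C:2](=O)[OH:5]>>C[NH:9][C:6](N)=[C:7]=O.O=[C:2]=[O:5]`: N9-H5 forms, while O5-H5 and C2-C7 break. A hydrogen-nitrogen bond forms, a carbon-carbon bond breaks, a hydrogen-oxygen bond breaks, a carbon-carbon single bond becomes a double bond, a carbon-oxygen single bond becomes a double bond and a carbon-nitrogen double bond becomes a single bond: this step and the other members of its class, steps that start from one molecule, taken from a public data set and computed anew, share this pattern of bonds. The class takes in which changing bonds share an atom and leaves out all else in a structure; in size the members go up to 10 non-hydrogen atoms. The reactant is an alpha-keto acid, whose carboxylic acid carbon C2 carries the hydroxyl oxygen O5 with its hydrogen H5, a carbonyl oxygen and the bond to the ketone carbon C7. C7 bears its own carbonyl oxygen and is joined to C6, the carbon of an amidine unit. C6 carries an amino group and a double bond to the imine nitrogen N9, and a methyl group sits on N9. At the saddle point the reacting atoms H5, O5, C2, C7, C6 and N9 form a ring of six atoms. The step gives two molecules. The C2 end, with O5 and the carbonyl oxygen, becomes carbon dioxide, `O=[C:2]=[O:5]`, as C2-O5 rises to a double bond. The other product, `C[NH:9][C:6](N)=[C:7]=O`, is a ketene, in which C7-C6 rises to a double bond and C6-N9 drops to a single bond. C7 now bears two double bonds, to C6 and to its oxygen, and N9 is an amine nitrogen bearing the former H5 and the methyl group. On geometries from B3LYP-D3(BJ)/def2-SVP throughout: electronic energies in the gas phase, with barriers from the minimum at the reactant end of the path. Between B3LYP-D3(BJ)/def2-SVP and ωB97M-V/def2-TZVP this step's barrier moves by +4.0 kcal/mol: from 24.1 kcal/mol to 28.1 kcal/mol. Eight of ten of the 31 steps of its class computed alike show a move between +3.4 kcal/mol and +7.3 kcal/mol, with a median of +5.1 kcal/mol: this step lies inside that span. To estimate the barrier at ωB97M-V/def2-TZVP of a next step computed alike, take its barrier at B3LYP-D3(BJ)/def2-SVP, add the median of the class and keep 2.2 kcal/mol as allowance; eight of ten or more of the counted steps lay inside. If nothing is added, this step's barrier at B3LYP-D3(BJ)/def2-SVP is 4.0 kcal/mol off the one at ωB97M-V/def2-TZVP; the sum with the median, 29.2 kcal/mol, is 1.1 kcal/mol off, within the allowance. This step is one of the 31 steps counted.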